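`C1CCc2c(-c3ccc(c(OC)c3)-n3cc(nc3)C)noc2[C@H]1[N:3](CCC[CH2:8][Br:1])C1CCCCC1`

What barrier and what transition-state lengths of N3-C8 and C8-Br1 belong to the step `C1CCc2c(-c3ccc(c(OC)c3)-n3cc(nc3)C)noc2[C@H]1[N:3](CCC[CH2:8][Br:1])C1CCCCC1>>C1C(CCCC1)[N+:3]1([CH2:8]CCC1)[C@H]1CCCc2c(-c3ccc(c(c3)OC)-n3cnc(C)c3)noc12.[Br-:1]`?

The forecaster pictured N3 reaching C8 from the back side of C8-Br1 and expelling bromide. As drawn, the step is a cyclisation in which an amine drives out bromide from its own chain. The reactant is neutral; the product side is a cation with a five-membered ring, beside a bromide anion. The bonds that change are N3-C8, which forms, and C8-Br1, which breaks.

The forecaster reasoned that this neutral molecule would become a tight pair of cation and anion. The forecaster reasoned that in the gas phase only the attraction between the charged nitrogen and the departing bromide would ease the separation of charge. It reasoned that three alkyl-type substituents on N3 and a good leaving group should lower the barrier. The forecaster expected the cyclohexyl group and the neighbouring ring carbon to impede N3 on becoming four-coordinate. It thought the isoxazole ring would slightly reduce the nucleophilicity of N3. The short tether should also bend the angle at C8 away from linear and cost some overlap. The large substituents might offer the ion pair some stabilization through dispersion and polarization. The forecaster concluded that these effects would balance into a single estimate for the barrier. The forecaster expected a late transition state with C8-Br1 considerably stretched. It reasoned that the late character and the short tether would leave N3-C8 fairly well formed but longer than in the product.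

The geometries and energies are those of the neural network potential OrbMol v2. Numbers mean gas-phase electronic energy, counted from the reactant-side minimum. For this ring closure the computation returns a barrier that comes to 25.4 kcal/mol. The blind guess of 25.0 kcal/mol for the barrier came out 0.4 kcal/mol too low. The step comes with a 4.2 kcal/mol reaction energy between the path's two minima, the products lying together as an ion pair. The path was followed from one starting conformer.

The bond that breaks is next. The reactant has C8-Br1 measuring 1.96 Å at the path's reactant end. The optimised transition state has C8-Br1 of length 2.52 Å in the transition state. The guess of 2.55 Å for C8-Br1 was 0.03 Å too long. GFN2-xTB supplied the bond orders, of Wiberg's kind. The transition state carries C8-Br1 with a bond order of 0.54 at the saddle point and N3-C8 with a bond order of 0.31.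

Now the new bond. The product has N3-C8 of length 1.53 Å at the path's product end. The computed transition state has N3-C8 at 2.10 Å in the transition structure. The forecast of 2.05 Å for N3-C8 ended up 0.05 Å too short. The potential imitates ωB97M-V with def2-TZVPD. The uphill reaction energy belongs to the gas phase. A polar solvent stabilises the ammonium and bromide ions, and there such a ring closure runs downhill.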